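Stand with me at the reactant end of the path and read the two molecules as they are drawn. On your left you have `COCN=[N+]=[N-]`, and on your right you have `C/C=C/C1CCC1`. With labels on the reacting atoms, the step as drawn is `COC[N:3]=[N+:1]=[N-:5].C/[CH:6]=[CH:2]/C1CCC1>>COC[N:3]1[N:1]=[N:5][C@H:6](C)[C@H:2]1C1CCC1`. As drawn, from left to right, this step is a 1,3-dipolar cycloaddition of an azide to an alkene.

One convention holds for everything that comes: bond orders are Wiberg bond orders in the IAO basis and charges are IAO charges.

Take the three nitrogens in turn. N3 carries the methoxymethyl group: a methylene bonded to N3, then an oxygen, then a methyl group. N1 is the middle atom of the nitrogen chain and bears the formal plus charge. N5 is the terminal atom and bears the formal minus charge. Now turn to the alkene. C2 carries the cyclobutyl ring, a four-membered ring of carbon atoms, and C6 carries a methyl group. Each of these two carbons also has one hydrogen.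

Now compare the two sides of the arrow. On the right, N3 is bonded to C2 and N5 is bonded to C6, so two bonds form, N3-C2 and N5-C6. These close a five-membered ring of N3, N1, N5, C6 and C2. You will find the methoxymethyl group on N3, the methyl group on C6 and the cyclobutyl ring on C2. In the drawing, N3-N1 drops to a single bond, and C2-C6 drops to a single bond as well. N1-N5 is drawn double on both sides of the arrow. Every atom on the left reappears on the right. Along the path the bonds change in one stage.

Now you need an energy scale. The level is B3LYP-D3(BJ)/def2-SVP in the gas phase, the energies are given in electronic energy and a barrier is counted from the complex of the two partners, unless something else is named. Put your finger on N3 and C2, and on N5 and C6. At 3% of the stretch of the path in which the bonds change, the electronic energy at B3LYP-D3(BJ)/def2-SVP in the gas phase is 10.4 kcal/mol above the complex of the two partners, with N3-C2 at 2.54 Å (bond order 0.05), N5-C6 at 2.62 Å (0.05).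

Keep your eye on those same atoms as you move along the path. Where does the transition state lie? The transition state is reached at 43% of the stretch of the path in which the bonds change. How far have the bond changes come at that point? Judged by how far the bond changes have come at the transition state, 33% on average (under 40% early, over 60% late), the transition state is early; the per cent of the stretch says where it lies on the way, which is another measure. How high is the barrier you have to cross? The climb comes out as an 18.0 kcal/mol barrier at B3LYP-D3(BJ)/def2-SVP in the gas phase, in electronic energy, above the complex of the two partners. Beside it stands a 23.1 kcal/mol barrier at ωB97M-V/def2-TZVP//B3LYP-D3(BJ)/def2-SVP in the gas phase, in electronic energy, above the complex of the two partners. And what do N3-C2 and N5-C6 look like at the transition state? At 43% of the stretch of the path in which the bonds change, the electronic energy at B3LYP-D3(BJ)/def2-SVP in the gas phase is 18.0 kcal/mol above the complex of the two partners, with N3-C2 at 2.22 Å (bond order 0.28), N5-C6 at 2.12 Å (0.36). At 43% of that stretch the path is not yet at its end: the energy there lies 44.2 kcal/mol above the minimum at the product end of the path. For the step as a whole, the calculation gives a -26.2 kcal/mol reaction energy at B3LYP-D3(BJ)/def2-SVP in the gas phase, in electronic energy, between the minima at the two ends of the path.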